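In `CCC[C@:4]1(CC)[CH2:6][C:1](=O)[O:3]1>>CCC[C:4](CC)=[O:3].O=[C:1]=[CH2:6]`, which bonds change, and how high does the barrier come out from one level of theory to the next?

Let us start from the bonds. C6-C4 breaks and O3-C1 breaks. No new bond appears between atoms that were unconnected; C6-C1 rises to a double bond, and C4-O3 rises to a double bond. Now read the reactant itself: it holds a four-membered ring of C4, C6, C1 and O3, with a carbonyl oxygen on C1 and a propyl and an ethyl group on C4. With C6-C4 and O3-C1 gone, two molecules remain, one holding C4 and O3, the other holding C1 and C6. As drawn, from left to right, this step is a [2+2] cycloreversion of a beta-lactone to a ketene and a carbonyl compound.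

The saddle point and the minima on both sides were optimised at B3LYP-D3(BJ)/def2-SVP, and each further level below is a single point on those structures. How high does the saddle point stand above the reactant? How far apart do the two sides lie? And how far does each answer differ from level to level?

What follows is electronic energy at B3LYP-D3(BJ)/def2-SVP in the gas phase wherever nothing else is named, with each barrier counted from the reactant at its lowest located minimum. For the climb to the saddle point, the calculation arrives at a barrier in electronic energy above the reactant at its lowest located minimum at B3LYP-D3(BJ)/def2-SVP in the gas phase that comes to 51.0 kcal/mol. For the step as a whole, it finds a reaction energy in electronic energy between the separate, relaxed molecules of the two sides at B3LYP-D3(BJ)/def2-SVP in the gas phase that comes to 27.5 kcal/mol.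

Now take the levels one at a time, beginning with a change of basis set alone: B3LYP-D3(BJ)/6-31G(d). The climb here is computed as a barrier in electronic energy above the reactant at its lowest located minimum at B3LYP-D3(BJ)/6-31G(d)//B3LYP-D3(BJ)/def2-SVP in the gas phase that comes to 51.0 kcal/mol. The whole step comes out with a reaction energy in electronic energy between the separate, relaxed molecules of the two sides at B3LYP-D3(BJ)/6-31G(d)//B3LYP-D3(BJ)/def2-SVP in the gas phase that comes to 29.2 kcal/mol. Going from B3LYP-D3(BJ)/def2-SVP to B3LYP-D3(BJ)/6-31G(d)//B3LYP-D3(BJ)/def2-SVP, in electronic energy in the gas phase, moves the barrier, counted from the reactant at its lowest located minimum, by 0.0 kcal/mol, which counts as about the same.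

The next level brings another functional and another basis set at once. The single point on the saddle point yields a barrier in electronic energy above the reactant at its lowest located minimum at PBE0-D3(BJ)/def2-TZVP//B3LYP-D3(BJ)/def2-SVP in the gas phase that comes to 54.4 kcal/mol. Across the step the calculation has a reaction energy in electronic energy between the separate, relaxed molecules of the two sides at PBE0-D3(BJ)/def2-TZVP//B3LYP-D3(BJ)/def2-SVP in the gas phase that comes to 31.3 kcal/mol. Going from B3LYP-D3(BJ)/def2-SVP to PBE0-D3(BJ)/def2-TZVP//B3LYP-D3(BJ)/def2-SVP, in electronic energy in the gas phase, raises the barrier, counted from the reactant at its lowest located minimum, by 3.4 kcal/mol.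

Two levels remain, and they share a functional. The first of them keeps the basis set of the geometry's own level. Its climb is computed as a barrier in electronic energy above the reactant at its lowest located minimum at ωB97X-D/def2-SVP//B3LYP-D3(BJ)/def2-SVP in the gas phase that comes to 59.6 kcal/mol. For the whole step we get a reaction energy in electronic energy between the separate, relaxed molecules of the two sides at ωB97X-D/def2-SVP//B3LYP-D3(BJ)/def2-SVP in the gas phase that comes to 33.1 kcal/mol. Going from B3LYP-D3(BJ)/def2-SVP to ωB97X-D/def2-SVP//B3LYP-D3(BJ)/def2-SVP, in electronic energy in the gas phase, raises the barrier, counted from the reactant at its lowest located minimum, by 8.5 kcal/mol.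

One level is left to look at. The saddle point there yields a barrier in electronic energy above the reactant at its lowest located minimum at ωB97X-D/6-311+G(d,p)//B3LYP-D3(BJ)/def2-SVP in the gas phase that comes to 57.1 kcal/mol. The two sides of the step are separated by a reaction energy in electronic energy between the separate, relaxed molecules of the two sides at ωB97X-D/6-311+G(d,p)//B3LYP-D3(BJ)/def2-SVP in the gas phase that comes to 28.7 kcal/mol. Going from B3LYP-D3(BJ)/def2-SVP to ωB97X-D/6-311+G(d,p)//B3LYP-D3(BJ)/def2-SVP, in electronic energy in the gas phase, raises the barrier, counted from the reactant at its lowest located minimum, by 6.1 kcal/mol.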